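`C[C:7]1=[CH:8][CH2:3][CH2:4][CH:11]=[C:13]1F.[CH:12]#[CH:5]`

Start with the bonds that have to be made and broken. H3-C12 and H4-C5 form, and H3-C3 and C4-H4 break. That makes two new bonds and two lost ones, and each of the four involves a hydrogen. Here is the reaction as drawn: `C[C:7]1=[CH:8][CH2:3][CH2:4][CH:11]=[C:13]1F.[CH:12]#[CH:5]>>C[c:7]1[cH:8][cH:3][cH:4][cH:11][c:13]1F.[CH2:12]=[CH2:5]`. The step drawn here, read from left to right, is a transfer of two hydrogens from a cyclohexadiene to an alkyne, drawn as one step.

Read the left side with me. You have a six-membered ring, and you can walk round it: C7, C8, C3, C4, C11, C13 and back to C7. C7 carries a methyl group and C13 carries a fluorine. One double bond joins C7 to C8, and another joins C11 to C13. C3 and C4 are neighbours, each with two hydrogens; H3 sits on C3 and H4 sits on C4. The other molecule is just two carbons, C12 and C5, joined by a triple bond, with one hydrogen on each.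

Now the right side. The six ring atoms have become a benzene ring, with the methyl group still on C7 and the fluorine still on C13. C12 and C5 are joined by a double bond, and each of these carbons has two hydrogens. Notice which hydrogen goes where: H3 moves from C3 to C12, and H4 moves from C4 to C5.

You need the convention now. Energies are given in electronic energy at B3LYP-D3(BJ)/def2-SVP in the gas phase and a barrier is counted from the complex of the two partners, unless something else is named. The bond orders are of Wiberg's kind, in the IAO basis.

Keep your eye on H3 and H4, and on the four bonds they belong to. In the calculation, the point at 6% of the stretch of the path in which the bonds change has an electronic energy at B3LYP-D3(BJ)/def2-SVP in the gas phase of 13.9 kcal/mol above the complex of the two partners, with 1.90 Å for H3-C12 (bond order 0.06), 1.91 Å for H4-C5 (0.05), 1.10 Å for H3-C3 (0.88), 1.10 Å for C4-H4 (0.88).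

Where does the transition state lie? By the calculation, 48% of the stretch of the path in which the bonds change lies before the transition state. The four forming and breaking bonds have made 34% of their change in bond order at the transition state, on average: by that measure (under 40% early, over 60% late) it is early; where it lies on the way, in per cent of the stretch, is another measure.

How high is it, then? You are looking at a 26.6 kcal/mol barrier at B3LYP-D3(BJ)/def2-SVP in the gas phase, in electronic energy, above the complex of the two partners, and next to it stands a 36.4 kcal/mol barrier at ωB97M-V/def2-TZVP//B3LYP-D3(BJ)/def2-SVP in the gas phase, in electronic energy, above the complex of the two partners.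

Do the four bonds change together or one after the other? Along the path H3-C12 and H4-C5 change together, and along the path C4-H4 and H3-C3 change together. At the transition state, H3-C12, H4-C5, H3-C3 and C4-H4 are about equally far along. The path runs in one stage.

Now pass the saddle point and look at C3, C4, C12 and C5 again. On the computed path, the point at 96% of the stretch of the path in which the bonds change has an electronic energy at B3LYP-D3(BJ)/def2-SVP in the gas phase of 31.6 kcal/mol below the complex of the two partners, with 1.08 Å for H3-C12 (bond order 0.90), 1.08 Å for H4-C5 (0.90), 1.84 Å for H3-C3 (0.05), 1.83 Å for C4-H4 (0.05). From the point at 96% of that stretch the energy has 23.9 kcal/mol yet to fall to the minimum at the product end of the path. The calculation finds a -55.5 kcal/mol reaction energy at B3LYP-D3(BJ)/def2-SVP in the gas phase, in electronic energy, between the minima at the two ends of the path.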